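Groups first, straight off the drawing, reactant and product: `C[C:5]#[N+:6][CH-:8][C:10](C)=[C:3](C)[CH3:9]>>C/[CH:5]=[N:6]/[CH:8]=[C:10](/C)[C:3](C)=[CH2:9]`. The step drawn here, read from left to right, is a [1,6] shift of hydrogen from a methyl group, cis to the dipole on the far carbon of the vinyl group, to the nitrile carbon of a C-vinyl nitrile ylide, giving a 2-azatriene. A methyl group sits on C5, and another sits on C10. C3 carries a methyl group beside C9, the methyl carbon that holds H9. C8 carries one hydrogen. On the left, the nitrile ylide has a plus charge on N6, a minus charge on C8 and a triple bond from the nitrile carbon C5 to N6. On the right, the product molecule has no formal charges. C9 and C5 are the two ends of a six-atom chain running through C3, C10, C8 and N6. H9-C5 is the new bond, and H9-C9 is lost. C9-C3 rises to a double bond, leaving C9 as a methylene end. C10-C8 also rises to a double bond, and C3-C10 drops to a single bond. The triple bond at N6 is drawn as a double bond on the right, and C5 now bears the former H9. Throughout this class one molecule becomes another; a reaction energy here is the product side's energy less the reactant side's, taken between the reactant and the product, each at its lowest located minimum; everything here is at B3LYP-D3(BJ)/def2-SVP in the gas phase, the geometries and harmonic frequencies too; the free energies refer to 298.15 K and to ideal gases at 1 atm each; by the entropy term is meant minus the temperature times the step's change of entropy: plus where entropy falls, minus where it rises. This step has an electronic reaction energy of -23.2 kcal/mol; in free energy it stands at -19.9 kcal/mol: a correction of +3.3 kcal/mol. This correction is made of +0.5 kcal/mol in zero-point energy and thermal enthalpy and +2.8 kcal/mol in the entropy term. For the 17,607 computed steps of whatever class in which one molecule becomes another, the largest with 26 non-hydrogen atoms, the median of the corrections is +0.1 kcal/mol and four in five fall between -1.6 kcal/mol and +3.1 kcal/mol; without a class to go by, the rule by the count of molecules gives the estimate: the electronic reaction energy itself, with a margin of 3.0 kcal/mol. In this class by itself 166 steps are counted: a median correction of +2.2 kcal/mol, with four in five from +1.3 kcal/mol to +3.2 kcal/mol; this step lies over that range. Knowing the class sharpens the estimate: add 2.2 kcal/mol to the electronic reaction energy of a further step to reach the one in free energy, margin 1.0 kcal/mol (that range's widest reach from the median: at least four in five of the counted corrections are inside that margin); a margin here is on the correction alone, not on the reaction energy's own accuracy. Here the rule by the count of molecules leaves -23.2 kcal/mol as it stands, and the calculation gives -19.9 kcal/mol: a gap of 3.3 kcal/mol, outside that rule's margin of 3.0 kcal/mol. The class's rule yields -23.2 kcal/mol plus 2.2 kcal/mol, that is -21.0 kcal/mol, and leaves 1.1 kcal/mol to the computed -19.9 kcal/mol: outside the class's margin of 1.0 kcal/mol; the nearer estimate is the class's.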